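Start from what sits where in `CO[C:7]1=[CH:9][C@@H:3](c2ccncc2)[C:4]1=O>>CO[C:7](/[CH:9]=[CH:3]\c1ccncc1)=[C:4]=O`. The four-membered ring holds C7, C9, C3 and C4. C7 carries a methoxy group and has its double bond to C9, and C9 bears one hydrogen. C4 is the ring carbonyl carbon, bonded to C7 on one side and to C3 on the other. C3 carries a hydrogen and a pyridine ring, attached through the ring carbon opposite the pyridine nitrogen. C3 is also the one stereocentre in the drawn reactant, and it sits right next to the carbonyl.

As drawn, from left to right, this step is an electrocyclic ring opening of a cyclobutenone to a vinylketene.

Now the bookkeeping, note to self. One bond breaks: C4-C3, the ring bond between the carbonyl carbon and the carbon bearing the pyridine ring. No new bond forms between atoms that were apart, and the other three changes are changes of order. C9-C3 rises to a double bond. C7-C9 drops to a single bond. C4-C7 rises to a double bond. No bond inside the pyridine ring changes, and the methoxy group keeps its place on C7.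

What is new in the product is an open chain with a ketene end: C4 now bears just its oxygen and C7, with a double bond to each. C3 has become an alkene carbon and is no longer a stereocentre, and the new alkene is drawn with C7 and the pyridine ring cis.

Counted from the minimum at the reactant end of the path: electronic energies, gas phase, geometries from B3LYP-D3(BJ)/def2-SVP throughout. The barrier of this step: 32.2 kcal/mol at M06-2X/def2-TZVP; 33.2 kcal/mol at ωB97M-V/def2-TZVP; the move, +1.0 kcal/mol. Its class, 91 steps computed alike, has a median of +0.9 kcal/mol for that change, with eight of ten from +0.6 kcal/mol to +1.5 kcal/mol: this step lies inside that span. A next step of this class computed alike: its barrier at M06-2X/def2-TZVP plus the class's median, give or take 0.6 kcal/mol, is what to expect at ωB97M-V/def2-TZVP: it held in eight of ten or more of these steps. Tried on this step: 33.1 kcal/mol expected, 33.2 kcal/mol found at ωB97M-V/def2-TZVP: off by 0.1 kcal/mol, inside the allowance.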